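`[H]/N=[C:9](/N)[CH3:3].O=[C:2]=[O:7]`

Start with what sits on the reacting atoms, as you can read it from the drawing: C9 bears the methyl carbon C3, an imino group and an amino group, and C2 is the carbon of carbon dioxide, doubly bonded to O7 and to a second oxygen. Here is the reaction: `[H]/N=[C:9](/N)[CH3:3].O=[C:2]=[O:7]>>[H]/N=[C:9](/N)[O:7][C:2](=O)[CH3:3]`. The class of this step gathers steps that start from two molecules, drawn from a public data set and recomputed alike, in each of which, as here, a carbon-carbon bond forms, a carbon-oxygen bond forms, a carbon-carbon bond breaks and a carbon-oxygen double bond becomes a single bond. The class takes in which changing bonds share an atom and leaves out all else in a structure; in size the members go up to 10 non-hydrogen atoms.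

What do you have on the left? One molecule of acetamidine and one of carbon dioxide, both neutral as drawn. Which bonds form? Two of them: C3-C2 is a new carbon-carbon bond, and C9-O7 is a new carbon-oxygen bond. Which bond breaks? One, C3-C9, the bond that held the methyl group on the amidine carbon. And the fourth change? C2-O7 drops to a single bond. What do the reacting atoms make at the saddle point? A ring of four atoms: C3, C2, O7 and C9. Now turn to the product, and you find C2 bearing the methyl group, O7 and the second oxygen as a carbonyl oxygen, while O7 joins C2 to C9, and C9 bears O7 beside its imino and amino groups.

Electronic energies in the gas phase, barriers from the separated molecules; both levels on geometries from B3LYP-D3(BJ)/def2-SVP. The barrier of this step: 98.7 kcal/mol at M06-2X/def2-TZVP; 98.2 kcal/mol at ωB97M-V/def2-TZVP; the move, -0.5 kcal/mol. Of its class 73 steps are computed alike: for them that move has a median of +0.9 kcal/mol, and eight of ten lie between -0.5 kcal/mol and +1.5 kcal/mol: this step lies at the lower edge of that span. The class moves by +0.9 kcal/mol in the median, by less than its allowance; on a single step the median may help or not; for a next step computed alike expect the barrier at ωB97M-V/def2-TZVP within 1.4 kcal/mol of its barrier at M06-2X/def2-TZVP plus the class's median: it held in eight of ten or more of these steps. Left as it stands, this step's 98.7 kcal/mol at M06-2X/def2-TZVP lies 0.5 kcal/mol from its barrier at ωB97M-V/def2-TZVP; once the median is added the distance is 1.4 kcal/mol (the sum: 99.6 kcal/mol): within the allowance; on this step the median added makes the miss larger, not smaller. This step belongs to the 73 steps counted.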